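The bonds to be made and broken are read off the two sides of `N#C[C:7]#[N+:1][O-:9].COC(=O)[C:5](F)=[CH2:3]>>COC(=O)[C@:5]1(F)[C:7](C#N)=[N:1][O:9][CH2:3]1`.

The step drawn here, read from left to right, is a 1,3-dipolar cycloaddition of a nitrile oxide to an alkene.

What reacts on the left? The nitrile oxide `N#C[C:7]#[N+:1][O-:9]` has a cyano group on C7, the carbon end of its C7-N1 triple bond. N1 bears a formal positive charge, and O9, bonded to N1, bears a formal negative charge. The alkene `[CH2:3]=[C:5](F)C(=O)OC` has a C5-C3 double bond with a methylene end at C3, and C5 carries a fluorine atom and a methyl ester group.

What stands on the right? There is one molecule, `COC(=O)[C@@:5]1(F)[CH2:3][O:9][N:1]=[C:7]1C#N`, with a ring of five atoms: C5, C7, N1, O9 and C3. It has no formal charges.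

Which bonds are new? Two bonds form. C7-C5 joins the carbon end of the nitrile oxide to the fluorine-bearing carbon, and O9-C3 joins its oxygen to the methylene end.

What happens to the old multiple bonds? No bond breaks as drawn. C7-N1 drops to a double bond, and C5-C3 drops to a single bond.

What is new at the reacting atoms? C5 is now a stereocentre, drawn as one of its two mirror forms.

The two reaction energies told here are taken between the separate, relaxed molecules of the two sides, as the product side's energy less the reactant side's; energies, geometries and harmonic frequencies alike come from B3LYP-D3(BJ)/def2-SVP, gas phase; the class is one in which two molecules become one. The electronic reaction energy of this step, -37.0 kcal/mol, becomes -34.1 kcal/mol with zero-point energy: the correction amounts to +2.9 kcal/mol. Every vibration keeps some energy even at absolute zero, its zero-point energy; one molecule made from two has more vibrations than the two had together. Over 22,029 computed steps of every class in which two molecules become one (up to 28 non-hydrogen atoms), the corrections centre on a median of +4.5 kcal/mol, with four in five between +3.4 kcal/mol and +5.6 kcal/mol; without a class to go by, the estimate is the electronic reaction energy plus 4.5 kcal/mol, give or take 1.1 kcal/mol. That count is mostly of cycloadditions, though, and a whole class of any kind can lie outside its margin. In this class by itself 1,539 steps are counted: a median correction of +3.8 kcal/mol, with four in five from +3.0 kcal/mol to +4.6 kcal/mol; the step told here stands under that range. On a further step of the class the estimate of the reaction energy with zero-point energy is its electronic reaction energy plus 3.8 kcal/mol, give or take 0.8 kcal/mol, as far as that range reaches from the median; a margin here is on the correction alone, not on the reaction energy's own accuracy. Worked on this step, the rule by the count of molecules gives -32.5 kcal/mol; computed: -34.1 kcal/mol; 1.6 kcal/mol apart, outside the count's margin of 1.1 kcal/mol. By the class's rule the estimate is -37.0 kcal/mol plus 3.8 kcal/mol, or -33.2 kcal/mol: a gap of 0.9 kcal/mol to the computed -34.1 kcal/mol, outside that rule's margin of 0.8 kcal/mol; here the class's rule comes nearer. This step's electronic reaction energy is better taken from ωB97M-V/def2-TZVP, which on the same geometries gives -47.0 kcal/mol.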